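Student: For `CS[C:5](=[S:6])[O:7][C@H:9](C)[CH2:2]CC=O>>CS[C:5]([SH:6])=[O:7].C/[CH:9]=[CH:2]/CC=O`, how high is the barrier, and what does the transition state look like?

Tutor: The first thought of a forecaster who saw only the structures was that S6 would reach over and pull H2 off C2 through a cyclic transition state of six atoms. As drawn, from left to right, this step is a Chugaev elimination.

Before we follow that thought, read the drawing with me. On the left, C5 carries the methylthio group, a double bond to S6 and a single bond to O7. O7 links on to C9, which bears a methyl group and is joined to C2. C2 carries H2 and a chain that ends in the aldehyde group. On the right, the former H2 sits on S6, and C9 and C2 share a double bond. So three bonds are marked for change: H2-S6 forms, while H2-C2 and C9-O7 break. Along the way O7-C5 rises to a double bond, C5-S6 drops to a single bond and C2-C9 rises to a double bond. Count the atoms of the ring as you go round: H2, C2, C9, O7, C5 and S6.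

Now the forecaster's reasoning. The forecaster reasoned that a methyl-bearing C9 could carry some positive charge as C9-O7 stretched. It expected C9-O7 to be stretched beyond a normal single bond at the transition state. The soft sulfur of S6 was thought to be a weak base toward hydrogen. H2 should therefore stay fairly close to C2 at the transition state, and the contact to S6 should still be long. For the energy the forecaster argued that a carbon-oxygen single bond would have to break while a weak bond from sulfur to hydrogen was only partly formed. It inferred the height of the barrier from that cost. The forecaster concluded that the transition state would be central.

Let us take your two questions in reverse order, with the geometry now and the energy at the end. We begin with H2 and the bond it leaves. The calculation has an H2-C2 distance of 1.10 Å at the reactant end of the path and an H2-C2 distance of 1.22 Å at the transition state. The forecast of 1.35 Å for H2-C2 turned out 0.13 Å too long. On the sulfur side of H2 the optimised structure shows an H2-S6 distance of 1.86 Å, against an H2-S6 distance of 1.36 Å at the product end of the path. The other breaking bond comes next, with a C9-O7 distance of 1.46 Å at the reactant end of the path and a C9-O7 distance of 2.15 Å at the transition state. For that carbon-oxygen distance, the forecast of 2.00 Å for C9-O7 turned out 0.15 Å too short, which counts as a hit.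

We turn from distances to bonding. By bond order is meant the Wiberg bond order in the IAO basis, by charge the IAO charge, at B3LYP-D3(BJ)/def2-SVP. The three marked bonds show a bond order of 0.28 for H2-S6 at the transition state, a bond order of 0.61 for H2-C2 and a bond order of 0.25 for C9-O7. Alongside these stand a bond order of 1.29 for C2-C9, a bond order of 1.53 for O7-C5 and a bond order of 1.28 for C5-S6. For the oxygen in the ring, the calculation has O7 with a charge of -0.31 e at the reactant end of the path and O7 with a charge of -0.45 e at the transition state. For the sulfur, the pair is S6 with a charge of -0.21 e at the reactant end of the path and S6 with a charge of -0.21 e at the transition state.

How far has each bond travelled by the transition state? H2-S6 stands at 30% of its change in bond order, and H2-C2 stands at 35% of its change in bond order. C9-O7 stands at 71% of its change in bond order. The three forming and breaking bonds have made 45% of their change in bond order on average. The blind forecast that the transition state would be central holds: the transition state is central.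

As for the sequence of events, the path has a single stage. Along the path C9-O7 changes before H2-S6, and along the path H2-C2 and H2-S6 change together.

That leaves your first question, the height of the climb. The level is ωB97M-V/def2-TZVP//B3LYP-D3(BJ)/def2-SVP in the gas phase, the energies are given in electronic energy and a barrier is counted from the minimum at the reactant end of the path, unless something else is named. The step comes with a reaction energy of 7.8 kcal/mol between the minima at the two ends of the path, in electronic energy at ωB97M-V/def2-TZVP//B3LYP-D3(BJ)/def2-SVP in the gas phase. The climb itself comes out as a barrier of 39.4 kcal/mol above the minimum at the reactant end of the path, in electronic energy at ωB97M-V/def2-TZVP//B3LYP-D3(BJ)/def2-SVP in the gas phase. The blind forecast of 36.0 kcal/mol for the barrier in electronic energy above the minimum at the reactant end of the path at ωB97M-V/def2-TZVP//B3LYP-D3(BJ)/def2-SVP in the gas phase turned out 3.4 kcal/mol too low.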